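The question: for the step `CC[C:7](=O)[NH:8][CH3:1]>>CC[C:7](=O)[NH2+:8][CH2-:1]`, what separates its barriers in the two calculations on one set of geometries, how does this step stand among its class, and what is the allowance for a next step of the class? The bonds that change in this step: a hydrogen-nitrogen bond forms and a carbon-hydrogen bond breaks; the members of its class, steps that start from one molecule, drawn from two public data sets and recomputed here, share this pattern. The sorting looks at the changing bonds and at which of them share an atom, at nothing beyond in the molecule; the members hold up to 9 non-hydrogen atoms. In the reactant `CC[C:7](=O)[NH:8][CH3:1]`, N8 is the nitrogen of a secondary amide: it bears the carbonyl carbon C7, the methyl carbon C1 and one hydrogen. C7 carries the carbonyl oxygen and an ethyl group, and the molecule is neutral, with no formal charge on any atom. C1 bears three hydrogens, and H1 is one of them. C1 and N8 are directly bonded, so H1 passes from one neighbouring atom to the other: the C1-H1 bond breaks and the N8-H1 bond forms. In the product `[CH2-:1][NH2+:8][C:7](=O)CC`, N8 now bears two hydrogens and a formal positive charge, and C1, a methylene end, bears two hydrogens and a formal negative charge. Barriers from the minimum at the reactant end of the path, in electronic energy, in the gas phase, on geometries optimised at B3LYP-D3(BJ)/def2-SVP. This step's barrier is 98.4 kcal/mol at B3LYP-D3(BJ)/def2-SVP and 95.7 kcal/mol at ωB97M-V/def2-TZVP: it moves by -2.7 kcal/mol. The 223 steps of its class computed alike show -0.8 kcal/mol in the median for that change, eight of ten between -2.2 kcal/mol and +1.9 kcal/mol: this step lies under the lower end of that span. Here the allowance outweighs the class's median move, -0.8 kcal/mol; for a next step computed alike expect the barrier at ωB97M-V/def2-TZVP within 2.7 kcal/mol of its barrier at B3LYP-D3(BJ)/def2-SVP plus the class's median: the sum lay that near in eight of ten or more of the steps counted. With nothing added this step's barriers at B3LYP-D3(BJ)/def2-SVP and at ωB97M-V/def2-TZVP lie 2.7 kcal/mol apart; once the median is added the distance is 1.9 kcal/mol (the sum: 97.6 kcal/mol): within the allowance; that allowance is the span's longer side from the median: a step can lie beyond the end nearer the median and within the allowance. This step is one of the 223 steps counted.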